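The reactant `C[C:7]1(O)O[C:1]1(C)[CH:8]=[C:4]=O` holds an epoxide ring made of C7, C1 and an oxygen atom. C7 carries a methyl group and a hydroxyl group. C1 carries a methyl group and the ketene arm, in which C8 is bonded to C1 and doubly bonded to C4, and C4 in turn is doubly bonded to its oxygen atom. In the product `C[C:7]1(O)O[C:1](C)=[CH:8][C:4]1=O` the three-membered ring is gone and a five-membered ring stands in its place, built from C7, the ring oxygen atom, C1, C8 and C4.

Setting the two drawings side by side gives the list of changes. C7-C4 forms. C7-C1 breaks. C1-C8 rises to a double bond, and C4-C8 drops to a single bond. The ring oxygen atom keeps both of its carbon neighbours, and C4 keeps its carbonyl oxygen atom. The four reacting atoms C7, C1, C8 and C4 make up a four-membered ring at the transition state. In effect C7 exchanges one carbon neighbour for another across that ring.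

How close has C4 come to C7 at the saddle point, and how stretched is the epoxide carbon-carbon bond? The optimised geometry shows that C7-C1 at the transition state, 1.88 Å, is shorter than C7-C4, 2.21 Å.

Distances alone do not say what share of each change is made. For that question, by bond order is meant the Wiberg bond order in the IAO basis, by charge the IAO charge, at B3LYP-D3(BJ)/def2-SVP on the data set's geometries. On the new bond, C7-C4 has made 30% of its change in bond order at the transition state; on the old one, C7-C1 has made 52% of its change in bond order. For the pair, the two forming and breaking bonds have made 41% of their change in bond order on average, and the saddle point is central. What of the ketene arm that lies between the two sites? The calculation gives a bond order of 1.15 for C1-C8 at the transition state and a bond order of 1.53 for C4-C8.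

What remains is the height of the step and the balance between the two sides. On conventions, what follows is electronic energy at B3LYP-D3/TZVP in the gas phase wherever nothing else is named, with each barrier counted from the reactant as the data set optimised it on its own. The energies are the RGD1 data set's own, at B3LYP-D3/TZVP; the set assigned the saddle point to this reaction with a trained classifier and reports no path followed from it at a DFT level; bond orders and charges are ours, at B3LYP-D3(BJ)/def2-SVP on the data set's geometries. For the forward direction the calculation gives a barrier of 47.3 kcal/mol in electronic energy at B3LYP-D3/TZVP in the gas phase (above the reactant as the data set optimised it on its own). How do the epoxide and the five-membered ring compare? The calculation gives a reaction energy of -34.6 kcal/mol in electronic energy at B3LYP-D3/TZVP in the gas phase (between the molecules of the two sides, each as the data set optimised it on its own). For the way back, the calculation gives an 81.9 kcal/mol reverse barrier in electronic energy at B3LYP-D3/TZVP in the gas phase (above the product as the data set optimised it on its own).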